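`CC[C:6]#[N+:7][N-:5]C.CCN(C)[C:4]#[N:3]`

Two bonds have to form, C6-N3 and N5-C4, and none has to break, in the step `CC[C:6]#[N+:7][N-:5]C.CCN(C)[C:4]#[N:3]>>CCN(C)[c:4]1[n:5](C)[n:7][c:6](CC)[n:3]1`. The product holds a five-membered ring of C4, N5, N7, C6 and N3, in which the ethyl group stays on C6, the methyl group stays on N5, and the amino nitrogen with its ethyl and methyl groups stays on C4. As drawn, from left to right, this step is a 1,3-dipolar cycloaddition of a nitrile imine to a cyano group. Partner A is `CC[C:6]#[N+:7][N-:5]C`, which bears N5, C6 and N7, and partner B is `CCN(C)[C:4]#[N:3]`, which bears N3 and C4. Partner A brings C6 and N5 to the new bonds, and partner B brings N3 and C4. Do the two new bonds take shape evenly, or does one run ahead of the other? Does an intermediate lie on the way? Which partner gives up electrons, and what does it cost to bend each into shape?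

How long are the two new bonds at the saddle point? The optimised structure has 2.08 Å for C6-N3 and 2.49 Å for N5-C4 at the transition state. For comparison, the ring of the product has a C6-N3 distance of 1.37 Å at the product end of the path and an N5-C4 distance of 1.36 Å. Bond orders give a second measure of progress: by bond order is meant the Wiberg bond order in the IAO basis, by charge the IAO charge, at B3LYP-D3(BJ)/def2-SVP. The saddle point carries a bond order of 0.27 for C6-N3 at the transition state and a bond order of 0.16 for N5-C4. Of the bonds already present in the partners, the same structure has a bond order of 2.08 for C6-N7, a bond order of 2.47 for N3-C4 and a bond order of 1.37 for N7-N5. The saddle point is early, and the two forming bonds have made 17% of their change in bond order on average at the transition state. As for the sequence, along the path C6-N3 changes before N5-C4, and the path runs in one stage.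

Does charge pass between the partners on the way to the saddle point? The calculation assigns a net charge of 0.01 e on partner A at the transition state and a net charge of -0.01 e on partner B at the transition state. For the energies, here the level is ωB97M-V/def2-TZVP//B3LYP-D3(BJ)/def2-SVP in the gas phase, energies are told in electronic energy and a barrier is measured from the separated molecules, save where something else is named. Which pairing of frontier orbitals lies closer? The gap from the HOMO of partner A to the LUMO of partner B at B3LYP-D3(BJ)/def2-SVP, 6.7 eV, is larger than the gap from the HOMO of partner B to the LUMO of partner A at B3LYP-D3(BJ)/def2-SVP, 6.3 eV. What does the bending cost? The electronic distortion energy of partner B at B3LYP-D3(BJ)/def2-SVP in the gas phase, 5.0 kcal/mol, is smaller than that of partner A, 13.2 kcal/mol. Set against this stands an electronic interaction energy of -16.4 kcal/mol between the two distorted partners at the transition state at B3LYP-D3(BJ)/def2-SVP in the gas phase.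

How high is the barrier? The climb comes out as a barrier of 5.5 kcal/mol at ωB97M-V/def2-TZVP//B3LYP-D3(BJ)/def2-SVP in the gas phase, in electronic energy, above the separated molecules. Where does the step end? The path closes with a -90.7 kcal/mol reaction energy at ωB97M-V/def2-TZVP//B3LYP-D3(BJ)/def2-SVP in the gas phase, in electronic energy, between the separate, relaxed molecules of the two sides.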